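Faced with `NC(=O)[CH:9]=[CH2:4].C1CCC([C:3](=[O:2])[O:6][OH:7])C1>>NC(=O)[C@@H:9]1[CH2:4][O:7]1.C1CCC([C:3]([OH:2])=[O:6])C1`, the forecaster thought of the amide on C9, which should draw electron density out of the double bond. As drawn, from left to right, this step is an epoxidation of an alkene by a peracid (the Prilezhaev reaction). Partner A is `[CH2:4]=[CH:9]C(N)=O`, which bears C4 and C9, and partner B is `[O:2]=[C:3]([O:6][OH:7])C1CCCC1`, which bears O2, C3, H7, O6 and O7.

Before we go on, read the drawing with care, as you would at the board. C4 is the methylene end of the double bond, and C9 carries the amide. On partner B, C3 carries the cyclopentyl ring and O2 is its carbonyl oxygen, while O6 and O7 form the peroxy link and H7 sits on O7. Which bonds have to change? Three bonds form: C4-O7, C9-O7 and H7-O2. Two break: O7-H7 and O7-O6. C4-C9 drops to a single bond, C3-O2 drops to a single bond, and O6-C3 gains double-bond character.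

So how does one get from that first thought to a barrier? The forecaster reasoned that O7 would act as an electrophile, so a depleted alkene should react sluggishly. The forecaster expected a barrier above that of a simple terminal alkene. The forecaster judged the cyclopentyl group on C3 to be a mere spectator. From all this the forecaster guessed a definite barrier above the complex of the two partners.

And what about the bonds at the saddle point? The forecaster reasoned that partial positive character would be better borne away from the amide-bearing carbon, and mistakenly took this to mean that O7 should approach C4 closely, though an electrophile that bonds first to C4 leaves that positive character on C9. It guessed a definite length for C4-O7. The O7-O6 bond was thought to be well stretched but far from broken, and the forecaster guessed a length for it too. The forecaster concluded that forming bonds still long and a moderately elongated breaking bond would place the transition state in the centre of the path.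

Now you can open the calculation, and we begin with the energy. The level is ωB97M-V/def2-TZVP//B3LYP-D3(BJ)/def2-SVP in the gas phase and the energies are given in electronic energy, unless something else is named; a barrier is counted from the complex of the two partners. You can split the climb into what each partner pays for its new shape and what the two get back from each other. The 4.5 kcal/mol of electronic energy to distort partner A, the 28.3 kcal/mol of electronic energy to distort partner B and the electronic interaction energy of -18.7 kcal/mol between them add up to the barrier of 14.1 kcal/mol in electronic energy above the separated molecules at B3LYP-D3(BJ)/def2-SVP in the gas phase. For the step itself, the calculation arrives at a barrier in electronic energy above the complex of the two partners at ωB97M-V/def2-TZVP//B3LYP-D3(BJ)/def2-SVP in the gas phase that comes to 31.5 kcal/mol. The blind forecast of 22.0 kcal/mol for the barrier in electronic energy above the complex of the two partners at ωB97M-V/def2-TZVP//B3LYP-D3(BJ)/def2-SVP in the gas phase was 9.5 kcal/mol too low. And the step as a whole? It comes to a reaction energy of -50.4 kcal/mol in electronic energy between the minima at the two ends of the path at ωB97M-V/def2-TZVP//B3LYP-D3(BJ)/def2-SVP in the gas phase.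

Next, the geometry of the saddle point, one bond at a time. The optimised structure has a C4-O7 distance of 2.10 Å at the transition state. The forecast of 2.00 Å for C4-O7 was 0.10 Å too short, which counts as a hit. On the amide-bearing carbon you find a C9-O7 distance of 2.03 Å. So O7 sits slightly closer to C9, and the guess that its approach would favour C4 does not hold. What of the peroxy link? It starts at an O7-O6 distance of 1.43 Å at the reactant end of the path and arrives at an O7-O6 distance of 1.85 Å at the transition state. The forecast of 1.88 Å for O7-O6 was 0.03 Å too long, which counts as a hit. Turning to H7, the same structure has an O7-H7 distance of 1.00 Å and an H7-O2 distance of 1.62 Å.

How far has each bond come by that point? The charges are IAO charges and the bond orders are of Wiberg's kind, in the IAO basis, at B3LYP-D3(BJ)/def2-SVP. Take the two carbon-oxygen contacts as a pair: C4-O7 has covered 34% of the way to its product bond order at the transition state, and C9-O7 has covered 34% of the way to its product bond order. For the peroxy link, O7-O6 has covered 48% of the way to its product bond order. On the side of the hydrogen, O7-H7 has covered 10% of the way to its product bond order, and H7-O2 has covered 13% of the way to its product bond order. Along the path the bonds change in one stage. Over all five bonds, the several forming and breaking bonds have made 28% of their change in bond order on average at the transition state. What, then, is the look of the transition state? The blind forecast that the transition state would be central does not hold: the transition state is early.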